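When the level of theory changes but the structures stay as they are, how high is the barrier for this step?

One bond has to be made and three have to be broken in `O=[c:6]1[o:5][n:1][c:8](-[c:4]2cccc(-c3ncco3)c2)[o:3]1>>O=[C:6]=[O:5].c1cc(-c2ncco2)c[c:4]([N:1]=[C:8]=[O:3])c1`: C4-N1 forms, and C4-C8, N1-O5 and C6-O3 break. Read the left side to begin with. The five-membered ring runs N1, O5, C6, O3, C8 and back to N1; C6 carries an exocyclic oxygen, and C8 carries the benzene ring through C4. That benzene ring bears a second five-membered ring, which is drawn alike on both sides. On the right side, C4 is bonded to N1, and C8 holds both N1 and O3. C6 has gone off with O5 and its exocyclic oxygen as carbon dioxide. C8-O3 rises to a double bond, and O5-C6 rises to a double bond. The step drawn here, read from left to right, is a loss of carbon dioxide from a dioxazolone to an isocyanate (the Lossen type).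

The saddle point of this step and the minima on both sides were optimised at B3LYP-D3(BJ)/def2-SVP, and every other level is a single point on those geometries. Two questions are open. How high is the barrier at each level? And how far does each single-point barrier stand from the barrier at the geometry's own level? Energies are given in electronic energy at B3LYP-D3(BJ)/def2-SVP in the gas phase and a barrier is counted from the reactant at its lowest located minimum, unless something else is named.

The geometry's own level gives the step a 42.4 kcal/mol barrier in electronic energy above the reactant at its lowest located minimum at B3LYP-D3(BJ)/def2-SVP in the gas phase. The first single point gives a 49.8 kcal/mol barrier in electronic energy above the reactant at its lowest located minimum at PBE0-D3(BJ)/def2-SVP//B3LYP-D3(BJ)/def2-SVP in the gas phase. The next one brings a 49.6 kcal/mol barrier in electronic energy above the reactant at its lowest located minimum at ωB97X-D/def2-SVP//B3LYP-D3(BJ)/def2-SVP in the gas phase. The third one brings a 45.1 kcal/mol barrier in electronic energy above the reactant at its lowest located minimum at ωB97M-V/def2-TZVP//B3LYP-D3(BJ)/def2-SVP in the gas phase.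

What about the two sides of the step? The geometry's own level assigns them a reaction energy of -41.2 kcal/mol in electronic energy between the separate, relaxed molecules of the two sides at B3LYP-D3(BJ)/def2-SVP in the gas phase. The first single point assigns a reaction energy of -35.9 kcal/mol in electronic energy between the separate, relaxed molecules of the two sides at PBE0-D3(BJ)/def2-SVP//B3LYP-D3(BJ)/def2-SVP in the gas phase. The next one yields a reaction energy of -40.0 kcal/mol in electronic energy between the separate, relaxed molecules of the two sides at ωB97X-D/def2-SVP//B3LYP-D3(BJ)/def2-SVP in the gas phase. The third one yields a reaction energy of -38.2 kcal/mol in electronic energy between the separate, relaxed molecules of the two sides at ωB97M-V/def2-TZVP//B3LYP-D3(BJ)/def2-SVP in the gas phase.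

Now back to the barriers, and to the distance of each from the geometry's own level. For the first single point, from B3LYP-D3(BJ)/def2-SVP to PBE0-D3(BJ)/def2-SVP//B3LYP-D3(BJ)/def2-SVP the barrier, counted from the reactant at its lowest located minimum, rises by 7.4 kcal/mol; both barriers are in electronic energy in the gas phase. For the next one, from B3LYP-D3(BJ)/def2-SVP to ωB97X-D/def2-SVP//B3LYP-D3(BJ)/def2-SVP the barrier, counted from the reactant at its lowest located minimum, rises by 7.2 kcal/mol; both barriers are in electronic energy in the gas phase. And for the third one, from B3LYP-D3(BJ)/def2-SVP to ωB97M-V/def2-TZVP//B3LYP-D3(BJ)/def2-SVP the barrier, counted from the reactant at its lowest located minimum, rises by 2.7 kcal/mol; both barriers are in electronic energy in the gas phase.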